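`CS(=O)(=O)[N:4]=[N+:2]=[N-:8].N#CC[CH:5]=[CH2:1]`

I have to make two bonds, N4-C1 and N8-C5, in `CS(=O)(=O)[N:4]=[N+:2]=[N-:8].N#CC[CH:5]=[CH2:1]>>CS(=O)(=O)[N:4]1[N:2]=[N:8][C@@H:5](CC#N)[CH2:1]1`. I read the left side now. The two molecules have no bond between them. N4, N2 and N8 form a chain of three nitrogens. N4 carries the methylsulfonyl group, N2 stands in the middle, and N8 is the terminal nitrogen. The sulfur holds two oxygens and a methyl group. On the alkene, C1 is the methylene end and C5 carries the cyanomethyl group.

I read the right side next. N4 is bonded to C1, and N8 is bonded to C5. N4-N2 drops to a single bond. C1-C5 drops to a single bond. N2 and N8 are joined by a double bond as drawn. The product holds a ring of five atoms. Its members are N4, N2, N8, C5 and C1. C5 has one hydrogen and C1 has two. The methylsulfonyl group stays on N4, and the cyanomethyl group stays on C5. The cyano group keeps its triple bond. I commit to this map of atoms.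

As drawn, from left to right, this step is a 1,3-dipolar cycloaddition of an azide to an alkene.

The drawing is clear to me now. I move on to the path and fix my terms. Here the level is B3LYP-D3(BJ)/def2-SVP in the gas phase, energies are told in electronic energy and a barrier is measured from the complex of the two partners, save where something else is named. Charges are IAO charges and bond orders are Wiberg bond orders in the IAO basis.

I watch two gaps, N4-C1 and N8-C5. 2% of the way along the stretch of the path in which the bonds change, the electronic energy at B3LYP-D3(BJ)/def2-SVP in the gas phase lies 11.5 kcal/mol above the complex of the two partners; N4-C1 measures 2.48 Å (bond order 0.06), N8-C5 measures 2.69 Å (0.05).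

Where does the transition state lie? The transition state comes at 45% of the stretch of the path in which the bonds change. How high does it stand? The calculation gives a 20.2 kcal/mol barrier in electronic energy above the complex of the two partners at B3LYP-D3(BJ)/def2-SVP in the gas phase. Beside it I set a 24.8 kcal/mol barrier in electronic energy above the complex of the two partners at ωB97M-V/def2-TZVP//B3LYP-D3(BJ)/def2-SVP in the gas phase.

How far have the two forming bonds come at that point? At the transition state the two forming bonds stand, on average, at 34% of their change in bond order; under 40% counts as early and over 60% as late, so it is early; the per cent of the stretch measures something else, the place on the way.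

Do N8-C5 and N4-C1 change together or one after the other? Along the path N8-C5 and N4-C1 change together. The path runs in one stage.

I look once more at N4 and C1, and at N8 and C5. 50% of the way along the stretch of the path in which the bonds change, the electronic energy at B3LYP-D3(BJ)/def2-SVP in the gas phase lies 19.9 kcal/mol above the complex of the two partners; N4-C1 measures 2.07 Å (bond order 0.39), N8-C5 measures 2.12 Å (0.41). The point at 50% of that stretch is not the path's end: its energy stands 39.6 kcal/mol above the minimum at the product end of the path. Over the step I write down a reaction energy that comes to -19.7 kcal/mol in electronic energy between the minima at the two ends of the path at B3LYP-D3(BJ)/def2-SVP in the gas phase.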